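On the reactant side of `C[CH2:5][NH:6][CH:3](N)O>>C/[CH:5]=[NH+:6]\[C-:3](N)O.[H][H]`, the groups at the reacting atoms can be read directly: a methyl group sits on C5, an amino and a hydroxyl group sit on C3, and N6 stands between these two carbons. In this step a hydrogen-hydrogen bond forms, two carbon-hydrogen bonds break and a carbon-nitrogen single bond becomes a double bond; the steps of its class, steps that start from one molecule, taken from two public data sets and computed anew, all share this pattern of bonds between the same elements. The sorting looks at the changing bonds and at which of them share an atom, at nothing beyond in the molecule; the members hold up to 7 non-hydrogen atoms. The reactant `C[CH2:5][NH:6][CH:3](N)O` is an open chain: N6 bears an ethyl group, whose methylene carbon is C5, and it also bears one hydrogen of its own. C3, on the other side of N6, carries one hydrogen, H3, and C5 carries H5 as one of its two hydrogens. In the step C5-H5 breaks and C3-H3 breaks, while H5-H3 forms, and dihydrogen, `[H][H]`, is the second product. H5 and H3 start on different carbons, with N6 between them, so the new bond links two hydrogens from atoms that are not bonded to one another. The other product, `C/[CH:5]=[NH+:6]\[C-:3](N)O`, is new in its bonding and formal charges as drawn: C5, now with one hydrogen, has a double bond to N6, N6 bears a formal positive charge, and C3 bears a formal negative charge. Electronic energies in the gas phase, barriers from the minimum at the reactant end of the path; both levels on geometries from B3LYP-D3(BJ)/def2-SVP. 78.4 kcal/mol at M06-2X/def2-TZVP, 78.9 kcal/mol at ωB97M-V/def2-TZVP: this step's barrier moves by +0.5 kcal/mol between the two. The 49 steps of its class computed alike show +0.1 kcal/mol in the median for that change, eight of ten between -0.5 kcal/mol and +0.5 kcal/mol: this step lies at the upper edge of that span. A small median move, +0.1 kcal/mol: the allowance is what to mind; for a next step computed alike expect the barrier at ωB97M-V/def2-TZVP within 0.6 kcal/mol of its barrier at M06-2X/def2-TZVP plus the class's median: it held in eight of ten or more of these steps. With nothing added this step's barriers at M06-2X/def2-TZVP and at ωB97M-V/def2-TZVP lie 0.5 kcal/mol apart; the sum with the median, 78.5 kcal/mol, is 0.4 kcal/mol off, within the allowance. The 49 steps counted include this step.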